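`F/[CH:8]=[CH:5]/[C:4](c1ccccc1)=[CH:7]\[CH3:1]`

Start with the chain and ask what sits on its ends. C8 carries a fluorine atom and is joined to C5. C1 is a methyl group on C7. C4, between C5 and C7, carries a phenyl ring. Here is the whole step as drawn: `F/[CH:8]=[CH:5]/[C:4](c1ccccc1)=[CH:7]\[CH3:1]>>F[CH2:8]/[CH:5]=[C:4](/c1ccccc1)[CH:7]=[CH2:1]`.

What has to change? H1-C1 breaks and H1-C8 forms, so the hydrogen moves from the methyl carbon to the carbon with the fluorine. In the drawing, C7-C4 drops to a single bond and C5-C8 drops to a single bond, while C4-C5 rises to a double bond and C1-C7 rises to a double bond. The phenyl ring stays on C4.

As drawn, from left to right, this step is a [1,5]-sigmatropic hydrogen shift.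

Where do the geometries come from? The saddle point and the minima on both sides were optimised at B3LYP-D3(BJ)/def2-SVP in the gas phase. Every other level you meet today is a single point on those geometries. So ask two things. What barrier does each level give, and how far does each stand from the geometry's own level?

Unless something else is named, an energy here is an electronic energy at B3LYP-D3(BJ)/def2-SVP in the gas phase and a barrier is counted from the reactant at its lowest located minimum. The geometry's own level gives a barrier that comes to 35.2 kcal/mol above the reactant at its lowest located minimum, in electronic energy at B3LYP-D3(BJ)/def2-SVP in the gas phase. What do you get with a second level? You get a barrier that comes to 36.8 kcal/mol above the reactant at its lowest located minimum, in electronic energy at B3LYP-D3(BJ)/6-31G(d)//B3LYP-D3(BJ)/def2-SVP in the gas phase. A third level brings a barrier that comes to 35.8 kcal/mol above the reactant at its lowest located minimum, in electronic energy at B3LYP-D3(BJ)/def2-TZVP//B3LYP-D3(BJ)/def2-SVP in the gas phase. And the fourth? There you find a barrier that comes to 38.1 kcal/mol above the reactant at its lowest located minimum, in electronic energy at ωB97X-D/def2-TZVP//B3LYP-D3(BJ)/def2-SVP in the gas phase.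

Now look at the two ends of the step, in the same order of levels. The geometry's own level has a 5.3 kcal/mol reaction energy between the reactant and the product, each at its lowest located minimum, in electronic energy at B3LYP-D3(BJ)/def2-SVP in the gas phase. The second level has a 5.4 kcal/mol reaction energy between the reactant and the product, each at its lowest located minimum, in electronic energy at B3LYP-D3(BJ)/6-31G(d)//B3LYP-D3(BJ)/def2-SVP in the gas phase. The third has a 3.5 kcal/mol reaction energy between the reactant and the product, each at its lowest located minimum, in electronic energy at B3LYP-D3(BJ)/def2-TZVP//B3LYP-D3(BJ)/def2-SVP in the gas phase. The fourth has a 4.0 kcal/mol reaction energy between the reactant and the product, each at its lowest located minimum, in electronic energy at ωB97X-D/def2-TZVP//B3LYP-D3(BJ)/def2-SVP in the gas phase.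

How far does each barrier stand from the geometry's own level? Start with the second level: in electronic energy in the gas phase, the change from B3LYP-D3(BJ)/def2-SVP to B3LYP-D3(BJ)/6-31G(d)//B3LYP-D3(BJ)/def2-SVP raises the barrier, counted from the reactant at its lowest located minimum, by 1.6 kcal/mol. The third comes next: in electronic energy in the gas phase, the change from B3LYP-D3(BJ)/def2-SVP to B3LYP-D3(BJ)/def2-TZVP//B3LYP-D3(BJ)/def2-SVP moves the barrier, counted from the reactant at its lowest located minimum, by 0.6 kcal/mol: the two values count as about the same. And for the fourth, in electronic energy in the gas phase, the change from B3LYP-D3(BJ)/def2-SVP to ωB97X-D/def2-TZVP//B3LYP-D3(BJ)/def2-SVP raises the barrier, counted from the reactant at its lowest located minimum, by 2.9 kcal/mol.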